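What has to happen to the bonds in `C[C:4]1=[C:2](c2cccc([N+](=O)[O-])c2)[N:9](C)[C:7](=[O:6])[C:5]1=O>>C[C:4](/[C:2](c1cccc([N+](=O)[O-])c1)=[N:9]/C)=[C:5]=O.[C-:7]#[O+:6]`, and how high is the barrier for it?

Two bonds have to break, N9-C7 and C7-C5, and no new bond forms between atoms that start unconnected. Four further bonds change their order. The step drawn here, read from left to right, is a loss of carbon monoxide from a pyrrole-2,3-dione to an imidoylketene.

Look at the reactant, `C[C:4]1=[C:2](c2cccc([N+](=O)[O-])c2)[N:9](C)[C:7](=[O:6])[C:5]1=O`. Its five-membered ring runs from C4 to C2, on to N9, C7 and C5, and back to C4. C4 carries a methyl group and is joined to C2 by a double bond. C2 carries a phenyl ring with a nitro group at its meta position. N9 carries a methyl group and stands between C2 and C7. C7 and C5 are neighbouring carbonyl carbons: C7 bears O6 as its oxygen, and C5 bears a carbonyl oxygen that has no label.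

Breaking N9-C7 and C7-C5 removes C7 from the ring with O6 still attached, and the five-membered ring is gone. That fragment is `[C-:7]#[O+:6]`, and in it C7-O6 rises to a triple bond. The other fragment is the open chain `C[C:4](/[C:2](c1cccc([N+](=O)[O-])c1)=[N:9]/C)=[C:5]=O`. In this chain N9-C2 rises to a double bond, C5-C4 rises to a double bond, and C4-C2 drops to a single bond. C5 now bears two double bonds, one to C4 and one to its oxygen, and N9 now bears its methyl group and a double bond to C2.

On geometries from B3LYP-D3(BJ)/def2-SVP throughout: electronic energies in the gas phase, with barriers from the reactant at its lowest located minimum. 50.0 kcal/mol at B3LYP-D3(BJ)/def2-SVP, 44.7 kcal/mol at B3LYP-D3(BJ)/def2-TZVP: this step's barrier moves by -5.3 kcal/mol between the two. The class's own record, 125 steps computed alike: a median move of -5.1 kcal/mol, eight of ten from -5.6 kcal/mol to -4.6 kcal/mol: this step lies inside that span. For a next step of this class computed alike: add the class's median to the barrier at B3LYP-D3(BJ)/def2-SVP and allow for 0.5 kcal/mol: in eight of ten or more of these steps the sum lay that near the barrier at B3LYP-D3(BJ)/def2-TZVP. This step's own sum, 44.9 kcal/mol, misses its barrier at B3LYP-D3(BJ)/def2-TZVP by 0.2 kcal/mol: within the allowance; with nothing added the two barriers lie 5.3 kcal/mol apart; this step is itself among the 125 steps counted.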